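`Cl/[CH:7]=[CH:3]\[CH:8]=[CH2:1].O=C/[CH:2]=[CH:5]/Cl`

Six carbons make up the ring in which everything happens: C1, C8, C3 and C7 of the diene `C=C/C=C\Cl`, and C2 and C5 of the alkene partner `O=C/C=C/Cl`. With labels the step reads `Cl/[CH:7]=[CH:3]\[CH:8]=[CH2:1].O=C/[CH:2]=[CH:5]/Cl>>O=C[C@H:2]1[CH2:1][CH:8]=[CH:3][C@@H:7](Cl)[C@@H:5]1Cl`. C1-C2 forms and C7-C5 forms, and these two new bonds close the ring. C1-C8, C3-C7 and C2-C5 each drop to a single bond, while C8-C3 rises to a double bond. The product `O=C[C@H:2]1[CH2:1][CH:8]=[CH:3][C@@H:7](Cl)[C@@H:5]1Cl` is a cyclohexene that carries the aldehyde group on C2 and a chlorine on each of C5 and C7. The diene reacts s-cis, and the saddle point is the exo one.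

How high is the climb to that saddle point? And how far does the answer depend on which kind of energy is quoted, at which level, and in which medium?

A convention comes before any number: unless something else is named, an energy here is an electronic energy at ωB97M-V/def2-TZVP on geometries from B3LYP-D3(BJ)/def2-SVP in the gas phase, and a barrier is counted from the separated molecules. For this saddle point the result is a barrier of 26.5 kcal/mol in electronic energy above the separated molecules at ωB97M-V/def2-TZVP//B3LYP-D3(BJ)/def2-SVP in the gas phase.

Now the kind of energy is varied. With the vibrations' ground-state energy included, one finds a barrier of 28.1 kcal/mol in electronic energy with zero-point energy above the separated molecules at ωB97M-V/def2-TZVP//B3LYP-D3(BJ)/def2-SVP in the gas phase. The thermal correction leads to a barrier of 27.2 kcal/mol in enthalpy above the separated molecules at ωB97M-V/def2-TZVP//B3LYP-D3(BJ)/def2-SVP in the gas phase. As for the size of that correction, going from electronic energy to enthalpy at B3LYP-D3(BJ)/def2-SVP in the gas phase moves the barrier, counted from the separated molecules, by 0.8 kcal/mol, which counts as about the same. The quantity that a chemist cares about comes next, and here the calculation has a barrier of 41.7 kcal/mol in free energy (harmonic, 1 atm) above the separated molecules at ωB97M-V/def2-TZVP//B3LYP-D3(BJ)/def2-SVP in the gas phase. On the correction itself, going from electronic energy to free energy (harmonic, 1 atm) at B3LYP-D3(BJ)/def2-SVP in the gas phase raises the barrier, counted from the separated molecules, by 15.2 kcal/mol.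

Soft vibrations can be handled in a second way. In the treatment after Grimme, the entropy of each vibration is blended between that of a harmonic oscillator and that of a free rotor, leaning toward the rotor as the vibration gets softer, while zero-point energy and enthalpy stay harmonic. Treated so, the same saddle point has a barrier of 42.0 kcal/mol in free energy (low modes after Grimme, 1 atm) above the separated molecules at ωB97M-V/def2-TZVP//B3LYP-D3(BJ)/def2-SVP in the gas phase. What does the standard state do? The harmonic value becomes a barrier of 39.8 kcal/mol in free energy (harmonic, 1 M) above the separated molecules at ωB97M-V/def2-TZVP//B3LYP-D3(BJ)/def2-SVP in the gas phase. Its counterpart with the blended entropies is a barrier of 40.1 kcal/mol in free energy (low modes after Grimme, 1 M) above the separated molecules at ωB97M-V/def2-TZVP//B3LYP-D3(BJ)/def2-SVP in the gas phase.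

Next the level of theory, with the structures kept fixed: on the geometries optimised at B3LYP-D3(BJ)/def2-SVP, the saddle point's and those of the minima on both sides, the barrier in electronic energy above the separated molecules in the gas phase comes to 18.7 kcal/mol at B3LYP-D3(BJ)/def2-SVP, 22.9 kcal/mol at M06-2X/6-311+G(d,p), 26.0 kcal/mol at M06-2X/def2-TZVP and 26.5 kcal/mol at ωB97M-V/def2-TZVP. Against the geometry's own level, in electronic energy in the gas phase, the change from B3LYP-D3(BJ)/def2-SVP to M06-2X/6-311+G(d,p)//B3LYP-D3(BJ)/def2-SVP raises the barrier, counted from the separated molecules, by 4.3 kcal/mol. Likewise, in electronic energy in the gas phase, the change from B3LYP-D3(BJ)/def2-SVP to M06-2X/def2-TZVP//B3LYP-D3(BJ)/def2-SVP raises the barrier, counted from the separated molecules, by 7.3 kcal/mol.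

The medium comes at the end. For the toluene models, going from the gas phase to a conductor-like polarizable continuum model of toluene at B3LYP-D3(BJ)/def2-SVP, in electronic energy, moves the barrier, counted from the separated molecules, by 0.3 kcal/mol, which counts as about the same, and going from the gas phase to the SMD (solvation model based on density) continuum model of toluene at B3LYP-D3(BJ)/def2-SVP, in electronic energy, moves the barrier, counted from the separated molecules, by 0.3 kcal/mol, which counts as about the same. For the acetonitrile models, going from the gas phase to a conductor-like polarizable continuum model of acetonitrile at B3LYP-D3(BJ)/def2-SVP, in electronic energy, moves the barrier, counted from the separated molecules, by 0.6 kcal/mol, which counts as about the same, and going from the gas phase to the SMD (solvation model based on density) continuum model of acetonitrile at B3LYP-D3(BJ)/def2-SVP, in electronic energy, moves the barrier, counted from the separated molecules, by 0.3 kcal/mol, which counts as about the same.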